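The drawn step is `C(=CCOCn1[c:7](=[O:2])[nH:3]c(c(c1Cc1ccccc1)C(C)C)=O)(C)C.C[OH:9]>>c1(n(COCC=C(C)C)[c:7]([n:3]c(=O)c1C(C)C)[OH:2])Cc1ccccc1.C[OH:9]`. The substrate is a ring of six atoms with two ring nitrogens and two carbonyl groups. It carries a benzyl group, an isopropyl group and, on a ring nitrogen, a chain with an ether oxygen and a carbon-carbon double bond. On the left of the arrow N3 bears H3, C7 bears O2 as a carbonyl oxygen, and O9 of the methanol bears H9. On the right the former H9 stands on O2, the former H3 stands on O9, and N3 carries no hydrogen. O2-H9 and H3-O9 form; N3-H3 and H9-O9 break.

The step is a proton shift from a nitrogen to the oxygen of the carbonyl group beside it, with methanol carrying the proton.

The forecaster was given the drawings, the changing bonds, the method and the questions, but no number. It reasoned that the methanol would relay the proton in a single concerted double transfer. The forecaster expected this relay to cost less than a direct shift with no helper. It reasoned that the loss of a strong carbonyl group would make the step cost energy. It thought that the fairly acidic hydrogen on N3 and the reasonably basic O2 would help. From these points the forecaster judged how high the barrier would be in the gas phase.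

For the geometry, the forecaster expected an uphill step to give a somewhat product-like transition state. It reasoned that the transfer of H9 to O2 should run ahead and leave H9-O9 stretched. It thought that H3 should be roughly shared and lean toward O9, since O9 would become electron-rich on losing H9.

The source of both geometries and energies is OrbMol v2 (a neural network potential). The potential approximates ωB97M-V/def2-TZVPD. Electronic energies were corrected by a small network trained on similar steps at the potential's target DFT level. For all that comes next, numbers mean gas-phase electronic energy, counted from the complex of both partners.

The proton shift faces a 21.2 kcal/mol barrier. The blind forecast of 19.0 kcal/mol for the barrier was 2.2 kcal/mol too low. Beside the barrier stands an energy change of 13.7 kcal/mol, between the path's two minima, with the products together as one complex. The start is one located arrangement of the partners, in one conformer, which need not be the lowest.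

The geometry comes next, beginning with the two bonds that break. The reactants have an N3-H3 length of 1.02 Å in the path's first minimum and an H9-O9 distance of 0.97 Å in the path's first minimum. The two bonds that form appear in the products, with O2-H9 at 1.00 Å in the path's last minimum and an H3-O9 distance of 0.98 Å at the product end. Between these pictures, the saddle point has an N3-H3 length of 1.36 Å at the saddle and an O2-H9 distance of 1.23 Å in the transition state. For the bond that the methanol gives up, the same structure has H9-O9 of length 1.19 Å at the saddle. The guess of 1.29 Å for H9-O9 proved 0.10 Å too long.

The bond orders are Wiberg's, computed with GFN2-xTB. Around O2 and C7, the saddle point shows an O2-H9 bond order of 0.39 at the saddle point and a C7-O2 bond order of 1.32. Around N3, it shows an N3-H3 bond order of 0.32 and an N3-C7 bond order of 1.36. At O9, the corresponding values are an H9-O9 bond order of 0.45 and an H3-O9 bond order of 0.53. By these bond orders the transfer of H3 is further along, so the guess that the transfer of H9 would run ahead did not hold.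

One distance remains, the one between H3 and O9, where the transition state has an H3-O9 length of 1.15 Å in the transition structure. The forecast of 1.19 Å for H3-O9 was 0.04 Å too long. Electronic energies hold no zero-point energy, while a hydrogen moves in this step.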